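Start with the reaction as drawn, `O=C1CC[N+:6](=[CH2:8])[N-:2]1.Fc1cc(F)cc([C:3]#[CH:4])c1>>O=C1CC[N:6]2[CH2:8][C:3](c3cc(F)cc(F)c3)=[CH:4][N:2]12`, and read what sits on the reacting atoms. N6 carries the positive charge and is double-bonded to the methylene carbon C8. N2 carries the negative charge, is bonded to N6 and stands next to the carbonyl group of a five-membered ring. On the other molecule, C3 bears the difluorophenyl ring, and C4 is the terminal carbon with its hydrogen.

As drawn, from left to right, this step is a 1,3-dipolar cycloaddition of an azomethine imine to an alkyne.

What has to change? Two bonds form, C8-C3 and N2-C4. C8-N6 drops to a single bond, and C3-C4 drops to a double bond. The product `O=C1CCN2CC(c3cc(F)cc(F)c3)=CN12` holds two five-membered rings.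

How high should this climb be? The forecaster reasoned that the carbonyl next to N2 would spread the charge of N2 and make the dipole less reactive than an unstabilised one. It thought that the aryl ring on the alkyne would help. It reasoned that the ring of the dipole would hold it in the arrangement for bond formation and keep the distortion cost down. What about the whole step? The forecaster reasoned that two new sigma bonds in place of a triple bond and a weak dipole should release much energy. It assumed that the stabilised dipole and the fused bicyclic product would temper that release.

Now you need one convention: unless the sentence names something else, read every energy as electronic energy at ωB97M-V/def2-TZVP on geometries from B3LYP-D3(BJ)/def2-SVP in the gas phase and every barrier as measured from the separated molecules. The calculation gives a 9.6 kcal/mol barrier above the separated molecules, in electronic energy at ωB97M-V/def2-TZVP//B3LYP-D3(BJ)/def2-SVP in the gas phase. As for the height of the climb, the blind forecast of 18.0 kcal/mol for the barrier in electronic energy above the separated molecules at ωB97M-V/def2-TZVP//B3LYP-D3(BJ)/def2-SVP in the gas phase proved 8.4 kcal/mol too high.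

But which kind of energy do you want? Move one kind along and you meet a 10.6 kcal/mol barrier above the separated molecules, in electronic energy with zero-point energy at ωB97M-V/def2-TZVP//B3LYP-D3(BJ)/def2-SVP in the gas phase. Next comes a 10.3 kcal/mol barrier above the separated molecules, in enthalpy at ωB97M-V/def2-TZVP//B3LYP-D3(BJ)/def2-SVP in the gas phase. And free energy? There you face a 22.8 kcal/mol barrier above the separated molecules, in free energy (harmonic, 1 atm) at ωB97M-V/def2-TZVP//B3LYP-D3(BJ)/def2-SVP in the gas phase. Going from electronic energy to free energy (harmonic, 1 atm) at B3LYP-D3(BJ)/def2-SVP in the gas phase raises the barrier, counted from the separated molecules, by 13.2 kcal/mol. The low modes bring you to a 24.0 kcal/mol barrier above the separated molecules, in free energy (low modes after Grimme, 1 atm) at ωB97M-V/def2-TZVP//B3LYP-D3(BJ)/def2-SVP in the gas phase.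

For dissolved molecules the standard state is the reference concentration of a free energy, the molar one in place of the pressure of a gas. On that scale you have a 20.9 kcal/mol barrier above the separated molecules, in free energy (harmonic, 1 M) at ωB97M-V/def2-TZVP//B3LYP-D3(BJ)/def2-SVP in the gas phase. The low-mode treatment on that scale leaves you with a 22.1 kcal/mol barrier above the separated molecules, in free energy (low modes after Grimme, 1 M) at ωB97M-V/def2-TZVP//B3LYP-D3(BJ)/def2-SVP in the gas phase.

Where does the count start? So far it has run from the separated molecules. The other zero is the complex of the two partners, and from there you read a 16.2 kcal/mol barrier above the complex of the two partners, in electronic energy at ωB97M-V/def2-TZVP//B3LYP-D3(BJ)/def2-SVP in the gas phase. In free energy that zero gives a 20.0 kcal/mol barrier above the complex of the two partners, in free energy (harmonic, 1 atm) at ωB97M-V/def2-TZVP//B3LYP-D3(BJ)/def2-SVP in the gas phase. Counted from the complex of the two partners the barrier in electronic energy at B3LYP-D3(BJ)/def2-SVP in the gas phase is 7.9 kcal/mol higher than counted from the separated molecules. The depth of the complex is no sharp number here: in a double-zeta basis close partners borrow each other's basis functions, and that lowers both the complex and the transition state by a few kcal/mol against the separated molecules.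

Where does the step lead? The path shows a reaction energy that comes to -53.5 kcal/mol between the minima at the two ends of the path, in electronic energy at ωB97M-V/def2-TZVP//B3LYP-D3(BJ)/def2-SVP in the gas phase. It also shows a reaction energy that comes to -55.2 kcal/mol between the minima at the two ends of the path, in electronic energy at B3LYP-D3(BJ)/def2-SVP in the gas phase. The step shows a reaction energy that comes to -60.2 kcal/mol between the separate, relaxed molecules of the two sides, in electronic energy at ωB97M-V/def2-TZVP//B3LYP-D3(BJ)/def2-SVP in the gas phase. The blind forecast of -46.0 kcal/mol for the reaction energy in electronic energy between the separate, relaxed molecules of the two sides at ωB97M-V/def2-TZVP//B3LYP-D3(BJ)/def2-SVP in the gas phase proved 14.2 kcal/mol too high.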